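The question is how the reaction `C/[N:4]=[N+:1](\C)[N-:6]C(=O)C(F)(F)F.FC(F)(F)[C:9]#[C:8]C(F)(F)F>>C[N:4]1[N:1](C)[N:6](C(=O)C(F)(F)F)[C:8](C(F)(F)F)=[C:9]1C(F)(F)F` runs along its path, where its transition state lies, and how its bonds change on the way.

The bonds change in a ring of five atoms: three nitrogens, N4, N1 and N6, and two carbons, C8 and C9. In `C/[N:4]=[N+:1](\C)[N-:6]C(=O)C(F)(F)F` these nitrogens form an open chain. N4 carries a methyl group and is doubly bonded to N1. N1, at the centre, carries the other methyl group and the formal positive charge. N6 carries the formal negative charge and the trifluoroacetyl group. In `FC(F)(F)[C:9]#[C:8]C(F)(F)F` C9 and C8 are joined by a triple bond, and each carries a trifluoromethyl group.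

The drawn product `C[N:4]1[C:9](C(F)(F)F)=[C:8](C(F)(F)F)[N:6](C(=O)C(F)(F)F)[N:1]1C` is a closed ring that runs N4, N1, N6, C8, C9 and back to N4. N4 and N1 keep their methyl groups, N6 keeps its trifluoroacetyl group, and C8 and C9 keep their trifluoromethyl groups. Two bonds form, N4-C9 and N6-C8, and each end of the nitrogen chain is thereby tied to one end of the carbon pair. N4-N1 drops to a single bond, and C9-C8 drops from a triple to a double bond. N1-N6 is drawn as a single bond on both sides.

As drawn, from left to right, this step is a 1,3-dipolar cycloaddition of an azimine to an alkyne.

For what follows, the level is B3LYP-D3(BJ)/def2-SVP in the gas phase and the energies are given in electronic energy, unless something else is named; a barrier is counted from the complex of the two partners. Likewise, the bond orders are of Wiberg's kind, in the IAO basis.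

Where does the transition state lie? The transition state comes at 50% of the stretch of the path in which the bonds change. The atoms to look at there are N4 and C9, then N6 and C8: 50% into the stretch of the path in which the bonds change, the electronic energy at B3LYP-D3(BJ)/def2-SVP in the gas phase stands at 10.0 kcal/mol above the complex of the two partners; N4-C9 is 2.20 Å long (bond order 0.31), N6-C8 is 2.11 Å long (0.32). The climb to this saddle point comes out as a barrier of 10.0 kcal/mol in electronic energy above the complex of the two partners at B3LYP-D3(BJ)/def2-SVP in the gas phase. Beside it the calculation places a barrier of 12.4 kcal/mol in electronic energy above the complex of the two partners at ωB97M-V/def2-TZVP//B3LYP-D3(BJ)/def2-SVP in the gas phase.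

How far have the bond changes come at the saddle point? Judged by how far the bond changes have come, the transition state is early.

In how many stages does the path run? The path runs in one stage.

Do N4-C9 and N6-C8 change together or one after the other? N4-C9 is half changed at 67% of the stretch of the path in which the bonds change; N6-C8 is half changed at 64% of that stretch.

Next, the atoms to look at are N4, C9, N6 and C8 once more: 97% into the stretch of the path in which the bonds change, the electronic energy at B3LYP-D3(BJ)/def2-SVP in the gas phase stands at 23.0 kcal/mol below the complex of the two partners; N4-C9 is 1.54 Å long (bond order 1.02), N6-C8 is 1.54 Å long (0.91).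

At 97% of that stretch the path is not yet at its end: the energy there lies 35.5 kcal/mol above the minimum at the product end of the path. The calculation gives a reaction energy in electronic energy between the minima at the two ends of the path at B3LYP-D3(BJ)/def2-SVP in the gas phase that comes to -58.5 kcal/mol.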